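I begin with the ring in which the bonds change, and I draw the step to find it: `C=C/C=C/[c:4]1o[cH:8][cH:5][cH:9]1.CC(=O)/[CH:3]=[CH:1]/Cl>>C=C/C=C/[C@:4]12O[C@H:8]([CH:5]=[CH:9]1)[C@@H:3](C(C)=O)[C@@H:1]2Cl`. In the five-membered ring of the left molecule, C4 carries the chain with two double bonds, and an oxygen links C4 to C8. In the right molecule, C3 bears the acetyl group and C1 bears the chlorine. At the saddle point the reacting atoms C4, C9, C5, C8, C3 and C1 form a ring of six atoms. Two bonds form: C4-C1 and C8-C3. C9-C5 rises to a double bond. C4-C9, C5-C8 and C1-C3 each drop to a single bond. The step drawn here, read from left to right, is a Diels-Alder reaction. The transition state is exo, with the acetyl carbonyl group s-cis to the reacting C1-C3 double bond.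

I take the saddle point and the minima on both sides as optimised at B3LYP-D3(BJ)/def2-SVP. Every other level is a single point on those geometries. I have three questions. How high is the barrier at the geometry's own level? What does each single point give? How far does each one lie from the geometry's own value? Unless the sentence names something else, read every energy as electronic energy at B3LYP-D3(BJ)/def2-SVP in the gas phase and every barrier as measured from the separated molecules.

I start at home. The geometry's own level returns a barrier of 19.5 kcal/mol at B3LYP-D3(BJ)/def2-SVP in the gas phase, in electronic energy, above the separated molecules. Now I go through the single points. The first one brings a barrier of 30.3 kcal/mol at B3LYP/def2-SVP//B3LYP-D3(BJ)/def2-SVP in the gas phase, in electronic energy, above the separated molecules. The second brings a barrier of 18.6 kcal/mol at B3LYP-D3(BJ)/6-31G(d)//B3LYP-D3(BJ)/def2-SVP in the gas phase, in electronic energy, above the separated molecules. Next I write down a barrier of 23.4 kcal/mol at B3LYP-D3(BJ)/def2-TZVP//B3LYP-D3(BJ)/def2-SVP in the gas phase, in electronic energy, above the separated molecules. Two single points remain. One shows a barrier of 18.0 kcal/mol at M06-2X/6-31G(d)//B3LYP-D3(BJ)/def2-SVP in the gas phase, in electronic energy, above the separated molecules. The last one shows a barrier of 18.3 kcal/mol at M06-2X/6-311+G(d,p)//B3LYP-D3(BJ)/def2-SVP in the gas phase, in electronic energy, above the separated molecules.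

Now the other end of the path. What separates the product from the two starting molecules at each level? I take the geometry's own level again, and it gives a -2.3 kcal/mol reaction energy at B3LYP-D3(BJ)/def2-SVP in the gas phase, in electronic energy, between the separate, relaxed molecules of the two sides. I keep the same order for the single points. The first has an 8.1 kcal/mol reaction energy at B3LYP/def2-SVP//B3LYP-D3(BJ)/def2-SVP in the gas phase, in electronic energy, between the separate, relaxed molecules of the two sides. The second has a -3.8 kcal/mol reaction energy at B3LYP-D3(BJ)/6-31G(d)//B3LYP-D3(BJ)/def2-SVP in the gas phase, in electronic energy, between the separate, relaxed molecules of the two sides. The third has a 2.3 kcal/mol reaction energy at B3LYP-D3(BJ)/def2-TZVP//B3LYP-D3(BJ)/def2-SVP in the gas phase, in electronic energy, between the separate, relaxed molecules of the two sides. The fourth has a -9.2 kcal/mol reaction energy at M06-2X/6-31G(d)//B3LYP-D3(BJ)/def2-SVP in the gas phase, in electronic energy, between the separate, relaxed molecules of the two sides. The fifth has a -8.4 kcal/mol reaction energy at M06-2X/6-311+G(d,p)//B3LYP-D3(BJ)/def2-SVP in the gas phase, in electronic energy, between the separate, relaxed molecules of the two sides.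

That leaves the third question, so I return to the barriers and set each single point against the geometry's own level. I begin with the first single point: from B3LYP-D3(BJ)/def2-SVP to B3LYP/def2-SVP//B3LYP-D3(BJ)/def2-SVP the barrier, counted from the separated molecules, rises by 10.8 kcal/mol; both barriers are in electronic energy in the gas phase. For the second, from B3LYP-D3(BJ)/def2-SVP to B3LYP-D3(BJ)/6-31G(d)//B3LYP-D3(BJ)/def2-SVP the barrier, counted from the separated molecules, moves by 0.9 kcal/mol: the two values count as about the same; both barriers are in electronic energy in the gas phase. For the third, from B3LYP-D3(BJ)/def2-SVP to B3LYP-D3(BJ)/def2-TZVP//B3LYP-D3(BJ)/def2-SVP the barrier, counted from the separated molecules, rises by 3.9 kcal/mol; both barriers are in electronic energy in the gas phase. For the fourth, from B3LYP-D3(BJ)/def2-SVP to M06-2X/6-31G(d)//B3LYP-D3(BJ)/def2-SVP the barrier, counted from the separated molecules, falls by 1.5 kcal/mol; both barriers are in electronic energy in the gas phase. I finish with the fifth: from B3LYP-D3(BJ)/def2-SVP to M06-2X/6-311+G(d,p)//B3LYP-D3(BJ)/def2-SVP the barrier, counted from the separated molecules, falls by 1.2 kcal/mol; both barriers are in electronic energy in the gas phase.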